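`C[C:3](=[O:5])[C:4](c1ccco1)=[C:1]=[O:9].[CH:8]#[CH:10]`

Which bonds are made and which are lost when the two molecules on the left of this step join into one ring?

Read off the drawing, a methyl group sits on C3, a furan ring sits on C4, and C8 and C10 each carry one hydrogen: `C[C:3](=[O:5])[C:4](c1ccco1)=[C:1]=[O:9].[CH:8]#[CH:10]>>C[c:3]1[o:5][cH:8][cH:10][c:1](=[O:9])[c:4]1-c1ccco1`.

As drawn, from left to right, this step is a [4+2] cycloaddition of an alpha-oxoketene with an alkyne to a 4H-pyran-4-one.

The ketene `C[C:3](=[O:5])[C:4](=[C:1]=[O:9])c1ccco1` is an open chain in which the carbonyl group C3-O5 and the ketene group C4-C1-O9 meet at the single bond C3-C4. Beside it stands ethyne `[CH:8]#[CH:10]`, with a triple bond between C8 and C10. The right side holds one molecule, `C[c:3]1[o:5][cH:8][cH:10][c:1](=[O:9])[c:4]1-c1ccco1`, with a six-membered ring of C3, O5, C8, C10, C1 and C4. Two bonds are new on the product side: O5-C8 joins the carbonyl oxygen to one ethyne carbon, and C1-C10 joins the ketene carbon to the other. No link between two atoms is lost outright. Written with localised bonds, the ring differs from the open chain in its bond orders. C3-O5 drops to a single bond, and O5 becomes the ring oxygen. C3-C4 rises to a double bond. C4-C1 drops to a single bond. The triple bond C8-C10 becomes a double bond.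

The geometries, the harmonic frequencies and the energies all come from one level, B3LYP-D3(BJ)/def2-SVP in the gas phase; for both reaction energies the reactant side's energy is taken off the product side's: a difference between the separate, relaxed molecules of the two sides; the class is one in which two molecules become one; free energies are for ideal gases at 298.15 K, each species at 1 atm. The electronic reaction energy of this step, -68.0 kcal/mol, becomes -49.7 kcal/mol in free energy: the correction amounts to +18.3 kcal/mol. By itself the entropy term is +14.1 kcal/mol: of two molecules' translation and rotation only one molecule's is left in the product; the remaining +4.2 kcal/mol of the correction comes from zero-point energy and thermal enthalpy. Across all classes, over 22,021 computed steps in which two molecules become one (none larger than 28 non-hydrogen atoms), the median of the corrections is +18.1 kcal/mol and four in five fall between +16.1 kcal/mol and +19.7 kcal/mol; without a class to go by, the estimate is the electronic reaction energy plus 18.1 kcal/mol, give or take 2.0 kcal/mol. That count is mostly of cycloadditions, though, and a whole class of any kind can lie outside its margin, often at about 15 kcal/mol. For the 277 steps counted in this class alone the correction has a median of +18.8 kcal/mol and spans +17.5 kcal/mol to +20.1 kcal/mol in four cases of five; the step told here stands inside that range. The finer rule puts the reaction energy in free energy of a further step of the class at its electronic reaction energy plus 18.8 kcal/mol, margin 1.3 kcal/mol (how far that range reaches from its median); both margins are on the correction between the two kinds of energy, neither on the level's own error. Worked on this step, the rule by the count of molecules gives -49.9 kcal/mol; computed: -49.7 kcal/mol; 0.2 kcal/mol apart, inside the count's margin of 2.0 kcal/mol. By the class's median, -68.0 kcal/mol plus 18.8 kcal/mol, the estimate for this step is -49.2 kcal/mol: a gap of 0.5 kcal/mol to the computed -49.7 kcal/mol, inside the class's margin of 1.3 kcal/mol; the nearer estimate is the coarser one. With the geometries unchanged, a better level, ωB97M-V/def2-TZVP, gives this step an electronic reaction energy of -59.5 kcal/mol.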